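Start with what the drawings show. The amino member is `C/[C:5](N)=[C:7](N)\[C:9](N)=[CH:3]/C`, the hydroxy member is `C/[C:5](N)=[C:7](O)\[C:9](N)=[CH:3]/C`. Each is a chain of four reacting carbons, C5, C7, C9 and C3. C5 carries a methyl group and an amino group, C9 carries an amino group, and C3 carries a methyl group and a hydrogen. The one place where the two differ is C7, which bears an amino group in one member and a hydroxy group in the other.

Between reactant and product the new bond C5-C3 forms and closes a ring of four atoms, as in `C/[C:5](N)=[C:7](N)\[C:9](N)=[CH:3]/C>>C[C:5]1(N)[C:7](N)=[C:9](N)[CH:3]1C`. In the drawings C7-C5 drops to a single bond, C7-C9 rises to a double bond, and C9-C3 drops to a single bond. C7 is therefore not an atom of the new bond. It is an inner carbon of the chain, directly bonded to C5, and it takes part in two of the bonds whose order changes.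

What would a chemist guess from the drawings alone? The forecaster reasoned that nitrogen pushes its lone pair into the chain more strongly than oxygen does. It reasoned that the amino reactant would draw extra stabilisation from this, and that part of it would be given up when the chain ends twist toward each other. The forecaster also thought the oxygen group should take up less room beside the amino group on the neighbouring carbon. The two barriers were expected to lie close to each other, with the hydroxy member slightly below.

Now the energies, with one word on convention: energies are given in electronic energy at B3LYP-D3/TZVP in the gas phase, unless something else is named, and a barrier is counted from the reactant as the data set optimised it on its own. The energies are the RGD1 data set's own, at B3LYP-D3/TZVP; the set assigned each saddle point to its reaction with a trained classifier and reports no path followed from any of them at a DFT level; bond orders and charges are ours, at B3LYP-D3(BJ)/def2-SVP on the data set's geometries.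

For the change at C7 the calculation gives this result: the barrier in electronic energy at B3LYP-D3/TZVP in the gas phase (above the reactant as the data set optimised it on its own) of the hydroxy member lies 2.4 kcal/mol above that of the amino member. On the ranking of the two members: the blind forecast that the hydroxy member would have the lower barrier does not hold: the barrier in electronic energy at B3LYP-D3/TZVP in the gas phase (above the reactant as the data set optimised it on its own) for the hydroxy member, 39.4 kcal/mol, is higher than that for the amino member, 37.0 kcal/mol. On the size of the difference: the blind forecast of 1.5 kcal/mol for the gap by which the hydroxy member would lie below the other, both barriers taken in electronic energy at B3LYP-D3/TZVP in the gas phase (above the reactant as the data set optimised it on its own), came out 3.9 kcal/mol too large.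

Next comes the picture at each saddle point. A word on terms: by bond order is meant the Wiberg bond order in the IAO basis, by charge the IAO charge, at B3LYP-D3(BJ)/def2-SVP on the data set's geometries. The bond to ask about is the new one, C5-C3, along with the two carbons that it joins. The calculation finds that the two members are about the same in the share of its change in bond order that C5-C3 has made, the charge on C5 and the charge on C3, all at the transition state. On where the saddle point stands between the two sides, the transition state is central in both members.

That leaves the product side, where C7 sits on the double bond of the four-membered ring in `CC1C(N)=C(N)C1(C)N` and `CC1C(N)=C(O)C1(C)N`. For the ring closure as a whole, the calculation finds that the reaction energy in electronic energy at B3LYP-D3/TZVP in the gas phase (between the molecules of the two sides, each as the data set optimised it on its own) for the hydroxy member, 16.8 kcal/mol, is higher than that for the amino member, 14.6 kcal/mol.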